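`C/[N+:7]([O-:8])=[CH:6]/c1ccccc1Cl.C[C:4]#[CH:9]`

A methyl group on N7, a hydrogen and a chlorinated phenyl ring on C6, a methyl group on C4 and a hydrogen on C9: those are the groups at the reacting atoms of `C/[N+:7]([O-:8])=[CH:6]/c1ccccc1Cl.C[C:4]#[CH:9]>>C[N:7]1[O:8][CH:9]=[C:4](C)[C@H:6]1c1ccccc1Cl`.

The step drawn here, read from left to right, is a 1,3-dipolar cycloaddition of a nitrone to an alkyne.

The nitrone is `C/[N+:7]([O-:8])=[CH:6]/c1ccccc1Cl`. Its phenyl ring carries the chlorine on the ring carbon next to the one bonded to C6. N7 has a double bond to C6, a single bond to O8 and its methyl group, with a formal plus charge on N7 and a formal minus charge on O8. The three atoms C6, N7 and O8 make up the chain that reacts, with C6 and O8 as its ends. The alkyne is propyne, `C[C:4]#[CH:9]`. C4 is its internal carbon, bearing the methyl group, and C9 is its terminal carbon, bearing the hydrogen.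

Two bonds form: C6-C4 joins the nitrone carbon to the internal alkyne carbon, and O8-C9 joins the nitrone oxygen to the terminal alkyne carbon. C6-N7 drops to a single bond. C4-C9, a triple bond in the alkyne, is a double bond in the product.

New in the product `C[C:4]1=[CH:9][O:8][N:7](C)[C@@H:6]1c1ccccc1Cl` is a five-membered ring running N7, O8, C9, C4, C6 and back to N7. The formal charges on N7 and O8 are gone, and C6, with its hydrogen, its chlorinated phenyl ring, N7 and C4, is now a stereocentre.

Counted from the separated molecules: electronic energies, gas phase, geometries from B3LYP-D3(BJ)/def2-SVP throughout. From B3LYP/def2-SVP to B3LYP-D3(BJ)/def2-SVP this step's barrier goes from 21.7 kcal/mol to 12.6 kcal/mol: by -9.1 kcal/mol. Its class, 194 steps computed alike, has a median of -7.7 kcal/mol for that change, with eight of ten from -9.1 kcal/mol to -6.1 kcal/mol: this step lies at the lower edge of that span. Add the class's median to a barrier at B3LYP/def2-SVP: in eight of ten or more of these steps the sum lay within 1.6 kcal/mol of the barrier at B3LYP-D3(BJ)/def2-SVP; on a next step of the class allow for as much. Held against this step: the sum, 14.0 kcal/mol, lies 1.4 kcal/mol from the barrier at B3LYP-D3(BJ)/def2-SVP, 12.6 kcal/mol: inside the allowance.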